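`C=C[N:7]=[N+:8]=[N-:5].C[C:6]1=[C:9](C)C(=O)OC1=O`

Right, what stays the same. Both reactions use one anhydride, `C[C:6]1=[C:9](C)C(=O)OC1=O`, a five-membered ring with a methyl group on each of C6 and C9. Both use an azide chain of three nitrogens, N7, N8 and N5, with N5 at the free end. I draw the same bonds in both. N7-C6 forms. N5-C9 forms. Those two new bonds close a new five-membered ring of N7, N8, N5, C9 and C6, fused to the anhydride at C6-C9. C6-C9 drops to a single bond. N7-N8 drops to a single bond. The vinyl reaction is `C=C[N:7]=[N+:8]=[N-:5].C[C:6]1=[C:9](C)C(=O)OC1=O>>C=C[N:7]1[N:8]=[N:5][C@:9]2(C)C(=O)OC(=O)[C@:6]12C`.

Now the one thing that differs. The azide in one member is `C=C[N:7]=[N+:8]=[N-:5]`, with a vinyl group on N7. In the other it is `C[N:7]=[N+:8]=[N-:5]`, with a methyl group on N7. That group stands directly on a reacting atom: N7 is one of the atoms that takes a new bond. N5 sits at the other end of the chain, with N8 between them.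

I have my questions. What does the swap do to the barrier? Does N7-C6, the bond on the altered atom, change in length at the transition state? Does N5-C9, at the other end, change with it? Do the charges on the reacting atoms move? And where does each reaction end?

Barrier question now, and I need an energy for that. What follows is electronic energy at ωB97M-V/def2-TZVP on geometries from B3LYP-D3(BJ)/def2-SVP in the gas phase wherever nothing else is named, with each barrier counted from the separated molecules. In the calculation, going from the methyl member to the vinyl member raises the barrier in electronic energy above the separated molecules at ωB97M-V/def2-TZVP//B3LYP-D3(BJ)/def2-SVP in the gas phase by 2.5 kcal/mol, from 17.7 kcal/mol to 20.2 kcal/mol.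

Now I look at the two transition states, and I want the terms fixed. Bond orders are Wiberg bond orders in the IAO basis and charges are IAO charges, at B3LYP-D3(BJ)/def2-SVP. I take up N7-C6, the bond on the atom I altered, then N5-C9, then the charges on the four atoms that take new bonds. The two members are about the same in the N7-C6 distance, the N5-C9 distance, the charge on N7, the charge on N5, the charge on C6 and the charge on C9, all at the transition state.

Position on the path next. How far from the reactants does each saddle point stand? The transition state is early in both members.

How evenly do the two new bonds come along? I can ask that of the methyl member. At the transition state of the methyl member, N7-C6 and N5-C9 are about equally far along, and N7-C6 at the transition state of the methyl member, 2.05 Å, is shorter than N5-C9, 2.13 Å.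

Now the end of the step. The products are `C=C[N:7]1[N:8]=[N:5][C@:9]2(C)C(=O)OC(=O)[C@:6]12C` and `C[N:7]1[N:8]=[N:5][C@:9]2(C)C(=O)OC(=O)[C@:6]12C`, each with its group still on N7. The reaction energy in electronic energy between the separate, relaxed molecules of the two sides at ωB97M-V/def2-TZVP//B3LYP-D3(BJ)/def2-SVP in the gas phase for the methyl member, -23.3 kcal/mol, is lower than that for the vinyl member, -22.0 kcal/mol.

One check remains, on the barriers alone. The barrier in electronic energy above the separated molecules at B3LYP-D3(BJ)/def2-SVP in the gas phase for the methyl member, 11.9 kcal/mol, is lower than that for the vinyl member, 14.0 kcal/mol.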